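A: A first thought on these structures: the forecaster reasoned that the Z double bond would hold two oxygens close together.

B: Which structures? Draw the step.

A: `C[Si:2](C)(C)[O:1]/[CH:5]=[CH:7]\[C:9](C1OCCO1)=[O:4]>>C[Si:2](C)(C)[O:4]/[C:9](C1OCCO1)=[CH:7]\[CH:5]=[O:1]`

A: As drawn, from left to right, this step is a 1,5-shift of a silyl group between the two oxygens of a silyl enol ether of a 1,3-dicarbonyl compound.

B: Read it off for me.

A: O1 carries the trimethylsilyl group through Si2, and O4 is the carbonyl oxygen on C9. O4-Si2 forms and O1-Si2 breaks. C9-C7 rises to a double bond and C5-O1 rises to a double bond. O4-C9 drops to a single bond and C7-C5 drops to a single bond.

B: What would the closeness of O1 and O4 allow?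

A: The forecaster reasoned that silicon could bridge the two oxygens in a cyclic arrangement. The forecaster pictured a five-coordinate silicon and mistakenly put both oxygens in apical positions, though a ring this small can span only adjacent positions on silicon. It expected no bond to be fully broken before the new one formed.

B: And where on the path would that bridge sit?

A: The forecaster reasoned that the symmetric bridge would make the transition state central.

B: What would that mean for the two silicon-oxygen distances?

A: They were expected to be close to each other. Each should be stretched beyond a normal single bond and stay short of a nonbonded contact. In the forecaster's view the breaking bond should be the shorter of the two by a small margin.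

B: And the energy cost?

A: The forecaster argued that a well accommodated five-coordinate silicon should hold the barrier down.

B: Now the calculation. Start with the bond that silicon leaves.

A: The calculation starts from an O1-Si2 distance of 1.73 Å at the reactant end of the path. Then comes an O1-Si2 distance of 1.97 Å at the transition state, and the forecast of 1.95 Å for O1-Si2 is 0.02 Å shorter than the calculated value and counts as a hit.

B: The other oxygen?

A: Its bond closes the path at an O4-Si2 distance of 1.72 Å at the product end of the path. On the way there stands an O4-Si2 distance of 1.95 Å at the transition state. The forecast of 2.00 Å for O4-Si2 is 0.05 Å longer than the calculated value and counts as a hit.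

B: Distances are one measure. What else describes that structure?

A: For the next numbers, by bond order is meant the Wiberg bond order in the IAO basis, by charge the IAO charge, at B3LYP-D3(BJ)/def2-SVP. The computed structure has an O4-Si2 bond order of 0.44 at the transition state and an O1-Si2 bond order of 0.43.

B: And the chain between the two oxygens?

A: Along the carbons it has a C9-C7 bond order of 1.36 and a C7-C5 bond order of 1.37. The two carbon-oxygen bonds come with a C5-O1 bond order of 1.46 and an O4-C9 bond order of 1.42.

B: How far has each silicon bond come?

A: O4-Si2 stands at 62% of its change in bond order, and O1-Si2 stands at 39% of its change in bond order. On average the two forming and breaking bonds stand at 50% of their change in bond order, with a synchronicity of 0.77 at the transition state. The blind forecast that the transition state would be central holds: the saddle point is central.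

B: What do the atoms at the bridge carry?

A: The calculation sets O1 with a charge of -0.52 e at the reactant end of the path beside O1 with a charge of -0.44 e at the transition state. It pairs O4 with a charge of -0.44 e at the reactant end of the path with O4 with a charge of -0.46 e at the transition state. For the migrating atom it pairs Si2 with a charge of 1.29 e at the reactant end of the path with Si2 with a charge of 1.25 e at the transition state.

B: That leaves the energies. How do the two ends of the path compare, and how high is the climb?

A: Energies are given in electronic energy at ωB97M-V/def2-TZVP//B3LYP-D3(BJ)/def2-SVP in the gas phase, unless something else is named, and a barrier is counted from the minimum at the reactant end of the path. The step carries a reaction energy in electronic energy between the minima at the two ends of the path at ωB97M-V/def2-TZVP//B3LYP-D3(BJ)/def2-SVP in the gas phase that comes to -2.3 kcal/mol. For the climb, the calculation gives a barrier of 11.3 kcal/mol in electronic energy above the minimum at the reactant end of the path at ωB97M-V/def2-TZVP//B3LYP-D3(BJ)/def2-SVP in the gas phase. The blind forecast of 17.0 kcal/mol for the barrier in electronic energy above the minimum at the reactant end of the path at ωB97M-V/def2-TZVP//B3LYP-D3(BJ)/def2-SVP in the gas phase lies 5.7 kcal/mol over the calculated value.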